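Look at what is drawn. The dipole `Clc1cccc([C:5]#[N+:8][O-:1])c1` carries a meta-chlorophenyl ring on C5, with N8 and O1 following in a line. The alkyne `COC(=O)[C:2]#[C:7]C(F)(F)F` has the ester group on C2 and the trifluoromethyl group on C7. C5-C2 forms and O1-C7 forms, so a five-membered ring closes, giving `COC(=O)c1c(-c2cccc(Cl)c2)noc1C(F)(F)F`.

What would you expect without a computer? The forecaster reasoned that the two groups on the alkyne pull its empty orbital down, so that the filled orbital of the dipole should interact well with it. It reasoned that nitrile oxides are reactive dipoles and that such an alkyne should bring the barrier down further. It mistakenly took the conjugation of the ester group to be lost, though the ester stays conjugated with the remaining pi bond, and thought that the supposed loss would cost something, but that the electronic help should outweigh it. For the reaction energy the forecaster argued that two pi bonds would be traded for two sigma bonds in an aromatic ring, so that the release should be great.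

Now you need a convention: barriers are counted from the separated molecules; unless something else is named they are given in electronic energy, in the gas phase, at ωB97M-V/def2-TZVP//B3LYP-D3(BJ)/def2-SVP. For this saddle point the calculation finds a barrier of 7.5 kcal/mol in electronic energy above the separated molecules at ωB97M-V/def2-TZVP//B3LYP-D3(BJ)/def2-SVP in the gas phase. On the height of the climb, the blind forecast of 12.0 kcal/mol for the barrier in electronic energy above the separated molecules at ωB97M-V/def2-TZVP//B3LYP-D3(BJ)/def2-SVP in the gas phase came out 4.5 kcal/mol too high. The two sides of the equation are separated by a reaction energy in electronic energy between the separate, relaxed molecules of the two sides at ωB97M-V/def2-TZVP//B3LYP-D3(BJ)/def2-SVP in the gas phase that comes to -87.8 kcal/mol. The blind forecast of -68.0 kcal/mol for the reaction energy in electronic energy between the separate, relaxed molecules of the two sides at ωB97M-V/def2-TZVP//B3LYP-D3(BJ)/def2-SVP in the gas phase came out 19.8 kcal/mol too high.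

Which other numbers describe the same saddle point? Start with the kind of energy. With the vibrations' lowest level included you get a barrier of 7.9 kcal/mol in electronic energy with zero-point energy above the separated molecules at ωB97M-V/def2-TZVP//B3LYP-D3(BJ)/def2-SVP in the gas phase. Next comes a barrier of 7.7 kcal/mol in enthalpy above the separated molecules at ωB97M-V/def2-TZVP//B3LYP-D3(BJ)/def2-SVP in the gas phase. The free energy is another matter: going from electronic energy to free energy (harmonic, 1 atm) at B3LYP-D3(BJ)/def2-SVP in the gas phase raises the barrier, counted from the separated molecules, by 14.8 kcal/mol. That leaves you with a barrier of 22.2 kcal/mol in free energy (harmonic, 1 atm) above the separated molecules at ωB97M-V/def2-TZVP//B3LYP-D3(BJ)/def2-SVP in the gas phase.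

What is the treatment of low modes after Grimme? Each vibration's entropy is placed between that of a harmonic oscillator and that of a free rotor, closer to the rotor the softer the vibration, while zero-point energy and enthalpy stay harmonic. Treated this way, the step has a barrier of 23.1 kcal/mol in free energy (low modes after Grimme, 1 atm) above the separated molecules at ωB97M-V/def2-TZVP//B3LYP-D3(BJ)/def2-SVP in the gas phase. Change the standard state as well and you read a barrier of 21.2 kcal/mol in free energy (low modes after Grimme, 1 M) above the separated molecules at ωB97M-V/def2-TZVP//B3LYP-D3(BJ)/def2-SVP in the gas phase.

Now the level of theory: keeping the structures of the saddle point and of the minima on both sides as B3LYP-D3(BJ)/def2-SVP gave them, the barrier in electronic energy above the separated molecules in the gas phase is 3.9 kcal/mol at B3LYP-D3(BJ)/def2-SVP, 2.8 kcal/mol at B3LYP-D3(BJ)/6-31G(d), 7.6 kcal/mol at ωB97X-D/def2-SVP, 11.4 kcal/mol at ωB97X-D/def2-TZVP and 7.5 kcal/mol at ωB97M-V/def2-TZVP. Against the geometry's own level, going from B3LYP-D3(BJ)/def2-SVP to ωB97X-D/def2-TZVP//B3LYP-D3(BJ)/def2-SVP, in electronic energy in the gas phase, raises the barrier, counted from the separated molecules, by 7.5 kcal/mol.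

Finally the medium. For acetonitrile, going from the gas phase to the SMD (solvation model based on density) continuum model of acetonitrile at B3LYP-D3(BJ)/def2-SVP, in electronic energy, moves the barrier, counted from the separated molecules, by 0.8 kcal/mol, which counts as about the same. For toluene, going from the gas phase to the SMD (solvation model based on density) continuum model of toluene at B3LYP-D3(BJ)/def2-SVP, in electronic energy, raises the barrier, counted from the separated molecules, by 1.5 kcal/mol.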